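What can anyone honestly know before a calculation? The forecaster had the drawn structures, the list of bonds that change, the level of theory and the medium. Of energies, distances and charges it had nothing.

The structures are the place to begin. Partner A is `C[c:9]1[n:6][cH:11][cH:1][n:5][n:8]1`, which bears C1, N5, N6, N8, C9 and C11, and partner B is `[CH2:4]=[C:2](C)SC`, which bears C2 and C4. Partner A is a six-membered ring with three nitrogens. C9 carries a methyl group and sits between N6 and N8, and C1 is the ring carbon next to N5. In partner B, C2 carries a methyl group and a methylthio group, and C4 is the methylene end. In the drawn adduct C9-C4 and C1-C2 form, C4-C2 drops to a single bond, and N8-N5 rises to a double bond in the bridge. Three questions come next: how long the two new bonds are at the transition state, where that point stands on the path, and how high it lies.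

The forecaster pictured a cycloaddition with the ring as diene and partner B as dienophile. It reasoned that the three ring nitrogens would leave partner A electron-poor and that the methylthio group would push density onto C4. It mistook C9, with two nitrogens beside it, for the most electrophilic carbon of the ring, which in such a triazine is C11. On that premise, C9-C4 should be the tighter of the two new contacts. It expected C1-C2 to stay considerably longer, since C2 would already hold developing positive character and its two substituents would keep C1 at a distance. The forecaster reasoned that disrupting the ring and building a tertiary carbon at C2 would cost energy, and that the donor-acceptor pairing would pay back a good part of it. It concluded that the transition state would be central, with one bond clearly forming and the other still trailing.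

Is there a resting point between the partners and the adduct? The path has a single stage. The first measure to ask for is distance. For the bond at C9, the optimised structure has C9-C4 measuring 1.97 Å at the transition state, and the forecast of 2.15 Å for C9-C4 was 0.18 Å too long. The bond at C1 comes with C1-C2 measuring 2.31 Å, and the forecast of 2.55 Å for C1-C2 was 0.24 Å too long. The yardstick for both lies at C9-C4 measuring 1.56 Å at the product end of the path and C1-C2 measuring 1.58 Å.

Do lengths alone say where a transition state stands? They need a measure of bonding beside them, and here charges are IAO charges and bond orders are Wiberg bond orders in the IAO basis, at B3LYP-D3(BJ)/def2-SVP. The calculation assigns a C9-C4 bond order of 0.50 at the transition state and a C1-C2 bond order of 0.30. In the ring it finds an N8-N5 bond order of 1.64 and an N6-C11 bond order of 1.62. The old double bond of partner B shows a C4-C2 bond order of 1.38. How far has each new bond travelled? C9-C4 has made 53% of its change in bond order, and C1-C2 has made 33% of its change in bond order. On average the two forming bonds stand at 43% of their change in bond order, with a synchronicity of 0.77 at the transition state. On the position of this point along the path, the blind forecast that the transition state would be central holds: this is a central transition state.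

Energy remains to be asked about. What follows is electronic energy at ωB97M-V/def2-TZVP on geometries from B3LYP-D3(BJ)/def2-SVP in the gas phase wherever nothing else is named, with each barrier counted from the separated molecules. Comparing the two sides of the step brings a reaction energy in electronic energy between the separate, relaxed molecules of the two sides at ωB97M-V/def2-TZVP//B3LYP-D3(BJ)/def2-SVP in the gas phase that comes to -13.8 kcal/mol. The pass over to the adduct presents a barrier in electronic energy above the separated molecules at ωB97M-V/def2-TZVP//B3LYP-D3(BJ)/def2-SVP in the gas phase that comes to 22.7 kcal/mol. The blind forecast of 22.0 kcal/mol for the barrier in electronic energy above the separated molecules at ωB97M-V/def2-TZVP//B3LYP-D3(BJ)/def2-SVP in the gas phase was 0.7 kcal/mol too low, which counts as a hit.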